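Start with the groups you can see around the reacting atoms in this step: `COC(=O)[C:8](/[CH:1]=[N:3]/c1cccc(Cl)c1)=[N+:9]=[N-:5]>>COC(=O)[c:8]1[cH:1][n:3](-c2cccc(Cl)c2)[n:5][n:9]1`. The step drawn here, read from left to right, is a ring closure of an alpha-diazoimine to a 1,2,3-triazole. What sits on C8? You find a methyl ester group and the diazo group, and C8 is also joined to C1. The diazo group runs from C8 through N9, which carries the formal plus charge, to N5, which carries the formal minus charge. What sits on C1? One hydrogen, and a double bond to N3, the imine nitrogen. And on N3? A phenyl ring with a chlorine meta to the point of attachment. Now read the reacting atoms as one open chain: N3, C1, C8, N9, N5, with N3 at one end and N5 at the other. Which bond has to form? The two ends of that chain meet, so the new bond is N3-N5, and it is the one bond marked as forming in this step. Which bonds break? None, as drawn: every atom of the reactant is still there in the product, and no group leaves. What happens to the bonds in between? C1-C8, a single bond in the reactant, gains double-bond character. N3-C1, the imine double bond, drops to a single bond, and so does C8-N9. The product, `COC(=O)[c:8]1[cH:1][n:3](-c2cccc(Cl)c2)[n:5][n:9]1`, is a new five-membered ring of three nitrogens and two carbons, and the formal charges of the diazo group are gone. In it, C8 bears the ester group, C1 its hydrogen and N3 the chlorophenyl ring. Barriers from the reactant at its lowest located minimum, in electronic energy, in the gas phase, on geometries optimised at B3LYP-D3(BJ)/def2-SVP. This step's barrier is 7.4 kcal/mol at B3LYP-D3(BJ)/def2-SVP and 10.1 kcal/mol at ωB97M-V/def2-TZVP: it moves by +2.7 kcal/mol. That move has a median of +1.9 kcal/mol in its class (65 steps computed alike) and runs from +0.4 kcal/mol to +2.6 kcal/mol in eight of ten: this step lies over the upper end of that span. What to allow for on a next step of this class computed alike: 1.5 kcal/mol around the barrier at B3LYP-D3(BJ)/def2-SVP with the class's median added, as in eight of ten or more of these steps. This step's own sum, 9.3 kcal/mol, misses its barrier at ωB97M-V/def2-TZVP by 0.8 kcal/mol: within the allowance; that allowance is the span's longer side: a step can lie beyond the nearer end of the span and within the allowance; taken as it is, the barrier at B3LYP-D3(BJ)/def2-SVP misses that at ωB97M-V/def2-TZVP by 2.7 kcal/mol; this step is one of the 65 steps counted.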